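Exam question: which numbers can stand for the barrier of the step `N1(CCN(CC1)C)c1nc2c(o1)c(OC)c[c:4](c2)[Cl:8].c1c[c:6](ccc1)[O-:9]>>c1(OC)c[c:4]([O:9][c:6]2ccccc2)cc2nc(N3CCN(C)CC3)oc12.[Cl-:8]`?

The bond C4-O9 forms and the bond C4-Cl8 breaks. In the reactants, O9 is the negatively charged oxygen of the phenoxide, bonded to C6, and Cl8 is bonded to C4, a ring carbon of the substrate. In the products, O9 joins C4 to C6, and Cl8 stands alone as chloride. The change drawn is an attack of an anionic nucleophile at an aromatic carbon that bears a halogen.

How high is the saddle point between these two pictures? How far does the figure move when the kind of energy changes? How far does it move when the zero of the count changes?

One convention comes first: counting starts at the isolated molecules, in gas-phase electronic energy, unless noted. A neural network potential named OrbMol v2 yielded energies and structures.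

The calculation shows a 14.8 kcal/mol barrier, in electronic energy, above the isolated molecules. The path began from a single starting conformer.

Free energy is the next kind to place. In the treatment after Grimme, each vibration's entropy lies between that of a harmonic oscillator and that of a free rotor, the softer vibrations closer to the rotor, while zero-point energy and enthalpy stay harmonic. In this kind of energy the saddle point stands at a 28.4 kcal/mol barrier, in free energy (low modes after Grimme, 1 atm and 298 K), above the isolated molecules. The barrier from the separate molecules climbs by 13.6 kcal/mol as free energy takes the place of electronic energy.

Two zeros are open for this one saddle point: the separate molecules and the minimum that the two partners form together. The second zero belongs to a 31.5 kcal/mol barrier, in electronic energy, above the partners' complex. From the partners' complex the electronic barrier is 16.7 kcal/mol higher than from the separate molecules. The free-energy figure here is a 31.0 kcal/mol barrier, in free energy, above the complex of both partners.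

What remains is where the step leads. This step has a -18.7 kcal/mol reaction energy, in electronic energy, from one end of the path to the other, where the products remain together as one complex (a count from the complex of the reactants, not from the separate molecules). The potential was fitted to ωB97M-V/def2-TZVPD. A fit to DFT on like steps lowered the energy of the saddle point by three tenths of a kcal/mol.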